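A: What does it take for this bromo amine to close its ring, and how do I think that through from the drawing?

B: Let us put the drawing in front of us: `C(CC[N:6](Cc1noc(Nc2c3c(C)nn(c3nc(n2)C)-c2ccc(cc2C)OC)n1)CCC)[CH2:1][Br:4]>>c1(C)nc2n(nc(C)c2c(Nc2nc(no2)C[N+:6]2(CCC)CCC[CH2:1]2)n1)-c1c(cc(cc1)OC)C.[Br-:4]`. Now read the groups around the reacting atoms. N6 bears three carbon groups: a propyl group, a methylene group joined to a ring of nitrogen, oxygen and carbon atoms, and a chain of four carbons. C1 is the terminal carbon of that chain. It is a methylene carbon, with Br4 as its other heavy neighbour besides the chain. N6 carries no formal charge in the reactant and a positive formal charge in the product, and the bromine leaves as bromide. The new ring in the product has five members, one nitrogen and four carbons. The drawing shows a displacement of bromide by an amine of the same chain, which closes a ring.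

Two bonds change in this step: N6-C1 forms and C1-Br4 breaks. That opens three questions. What do these two bonds look like at the transition state? How high does the barrier lie? Where does the step finish in energy?

Take the geometry. For the breaking bond, the computation gives C1-Br4 of length 1.95 Å at the path's start. The saddle point shows N6-C1 of length 1.99 Å and C1-Br4 at 2.54 Å at the saddle point. For comparison, the product has N6-C1 at 1.52 Å in the path's last minimum.

How far has each bond changed at the transition state? On that question, the bond orders are of Wiberg's kind, from GFN2-xTB. The computed structure shows a bond order of 0.36 for N6-C1 at the saddle and a bond order of 0.51 for C1-Br4.

Now the energies. Keep one convention in mind: the measure is gas-phase electronic energy, from the starting minimum, unless said otherwise. The energies and structures were taken from OrbMol v2 (a neural network potential). The computation yields a barrier of 25.8 kcal/mol. The path was traced from a single initial conformer.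

And where does the step finish? The two sides of the step differ by a reaction energy of 0.3 kcal/mol between the path's two minima, with the products together as an ion pair. The potential imitates ωB97M-V in def2-TZVPD. The uphill reaction energy belongs to the gas phase. A polar solvent stabilises the ammonium and bromide ions, and there such a ring closure runs downhill.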